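Let us put the step on the board and take our time with it: `c1ccc([N-:7][N+:1]#[CH:6])cc1.CCC[CH:5]=[CH2:8]>>CCC[C@@H:5]1[CH:6]=[N:1][N:7](c2ccccc2)[CH2:8]1`. At first look the forecaster pictured C6 and N7 adding across the double bond between C5 and C8 to close a five-membered ring. The step drawn here, read from left to right, is a 1,3-dipolar cycloaddition of a nitrile imine to an alkene. Partner A is `[CH:6]#[N+:1][N-:7]c1ccccc1`, which bears N1, C6 and N7, and partner B is `[CH2:8]=[CH:5]CCC`, which bears C5 and C8.

We begin by reading the drawing. In partner A, C6 carries one hydrogen, N7 carries the phenyl group, and N1 stands between them. In partner B, the propyl chain stands on C5, and C8 is the terminal methylene. On the right of the arrow C6-C5 and N7-C8 are new bonds, and C5-C8 drops to a single bond. C6-N1 is drawn triple on the left and double in the ring.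

Now we follow the forecaster's reasoning toward a barrier. The forecaster judged C6 to be the more nucleophilic and more exposed end of the dipole. It thought the phenyl group would delocalise the charge on N7. The forecaster reasoned that pairing C6 with the propyl-bearing C5 would put the substituent beside the carbon-carbon bond being made. It argued that the large orbital coefficient of the terminal methylene would be paired with nitrogen here. The forecaster concluded that this orientation would cost more than the other one. It assumed that gathering two molecules into one ordered ring would carry a loss of entropy as well, and it guessed a free-energy barrier from those costs.

The geometry came next in that reasoning. The forecaster expected the carbon-carbon bond to be the more developed of the two new bonds, and it guessed a length for each. It expected a strongly exergonic step and a reactive dipole, and it inferred an early transition state. The dipole should stay hardly bent there, and the alkene should be hardly pyramidalised.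

We leave all that on the left of the board and turn to the calculation. The optimised saddle point is where we start, and we read the two new bonds one at a time. The structure has C6-C5 at 2.31 Å at the transition state. The forecast of 2.25 Å for C6-C5 is 0.06 Å shorter than the calculated value and counts as a hit. For the contact between nitrogen and the methylene end, the saddle point has N7-C8 at 2.47 Å. The forecast of 2.45 Å for N7-C8 is 0.02 Å shorter than the calculated value and counts as a hit. In the finished ring the path arrives at C6-C5 at 1.51 Å at the product end of the path and N7-C8 at 1.47 Å. Along the path the bonds change in one stage.

Lengths are one yardstick, and we want a second. The charges are IAO charges and the bond orders are of Wiberg's kind, in the IAO basis, at B3LYP-D3(BJ)/def2-SVP. At the saddle point we read C6-C5 with a bond order of 0.25 at the transition state and N7-C8 with a bond order of 0.19. The same structure has C6-N1 with a bond order of 2.12, C5-C8 with a bond order of 1.70 and N1-N7 with a bond order of 1.42. How far have the two new bonds come? Measured from one end of the path to the other, C6-C5 has made 25% of its change in bond order, and N7-C8 has made 19% of its change in bond order. The two forming bonds have made 22% of their change in bond order on average, and the structure has a synchronicity of 0.86 at the transition state. On the position of the saddle point along the path, the blind forecast that the transition state would be early holds: the transition state is early.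

Before the energies, let us write the frontier orbitals of the two partners on the board. Partner A brings the HOMO of partner A at -5.9 eV at B3LYP-D3(BJ)/def2-SVP and the LUMO of partner A at -1.5 eV at B3LYP-D3(BJ)/def2-SVP. Partner B brings the HOMO of partner B at -7.0 eV at B3LYP-D3(BJ)/def2-SVP and the LUMO of partner B at 0.4 eV at B3LYP-D3(BJ)/def2-SVP. Pairing filled with empty across the two molecules, the gap from the HOMO of partner B to the LUMO of partner A at B3LYP-D3(BJ)/def2-SVP, 5.5 eV, is smaller than the gap from the HOMO of partner A to the LUMO of partner B at B3LYP-D3(BJ)/def2-SVP, 6.3 eV.

Now we come to the energies. The setting, unless another is named: free energy (harmonic, 1 M), ωB97M-V/def2-TZVP//B3LYP-D3(BJ)/def2-SVP, the gas phase, with a barrier measured from the separated molecules. For the step as a whole, the calculation has a -51.6 kcal/mol reaction energy at ωB97M-V/def2-TZVP//B3LYP-D3(BJ)/def2-SVP in the gas phase, in free energy (harmonic, 1 M), between the separate, relaxed molecules of the two sides.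

How is the climb made up, partner by partner? The 10.6 kcal/mol of electronic energy to distort partner A, the 3.7 kcal/mol of electronic energy to distort partner B and the electronic interaction energy of -10.0 kcal/mol between them add up to the barrier of 4.3 kcal/mol in electronic energy above the separated molecules at B3LYP-D3(BJ)/def2-SVP in the gas phase. The electronic distortion energy of partner B at B3LYP-D3(BJ)/def2-SVP in the gas phase, 3.7 kcal/mol, is smaller than that of partner A, 10.6 kcal/mol.

Does a surrounding medium move that electronic barrier? The barrier, counted from the separated molecules, rises by 1.5 kcal/mol on the way from the gas phase into a conductor-like polarizable continuum model of acetonitrile, at B3LYP-D3(BJ)/def2-SVP, in electronic energy. With the second continuum model, the barrier, counted from the separated molecules, moves by 0.7 kcal/mol on the way from the gas phase into the SMD (solvation model based on density) continuum model of acetonitrile, at B3LYP-D3(BJ)/def2-SVP, in electronic energy: the two values count as about the same.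

One question stays open on the board: how high is the barrier in free energy? Level after level on the same structures (the saddle point and the minima on both sides, from B3LYP-D3(BJ)/def2-SVP), the barrier in free energy (harmonic, 1 M) above the separated molecules in the gas phase reads 15.1 kcal/mol at B3LYP-D3(BJ)/def2-SVP, 19.7 kcal/mol at B3LYP/6-31G(d), 20.1 kcal/mol at M06-2X/def2-TZVP, 16.0 kcal/mol at PBE0-D3(BJ)/def2-TZVP and 18.5 kcal/mol at ωB97M-V/def2-TZVP. The blind forecast of 25.0 kcal/mol for the barrier in free energy (harmonic, 1 M) above the separated molecules at ωB97M-V/def2-TZVP//B3LYP-D3(BJ)/def2-SVP in the gas phase lies 6.5 kcal/mol over the calculated value.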